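Start with what sits on the reacting atoms. In the diazo compound `COC(=O)[CH:2]=[N+:9]=[N-:5]`, C2 carries a hydrogen and the methyl ester group and is joined to N9, which in turn holds the terminal nitrogen N5. In the alkene `C[C:8](C)=[CH2:7]`, C8 bears two methyl groups and C7 is a plain methylene end. The product `COC(=O)[C@@H:2]1[N:9]=[N:5][CH2:7][C:8]1(C)C` is a ring of five atoms as drawn, so two new bonds are needed. C2-C8 forms and N5-C7 forms, while C8-C7 and C2-N9 each drop to a single bond.

The forecaster reasoned that the ester group pulls electron density out of the diazo unit while the two methyl groups push density into the alkene. It thought that this pairing should make the climb easier. The forecaster argued that joining two substituted carbons through the new carbon-carbon bond would cost energy and push the other way. For the reaction energy, the forecaster expected a large release, since two sigma bonds would replace pi bonding. It thought that the ring and the ester next to the quaternary carbon would take some of that release back.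

Now to the energies, with the convention stated once: what follows is electronic energy at ωB97M-V/def2-TZVP on geometries from B3LYP-D3(BJ)/def2-SVP in the gas phase wherever nothing else is named, with each barrier counted from the separated molecules. For this saddle point, whose reacting atoms form a ring of five atoms and whose ester carbonyl group is s-trans to the reacting C2-N9 double bond, the calculation finds a 22.1 kcal/mol barrier in electronic energy above the separated molecules at ωB97M-V/def2-TZVP//B3LYP-D3(BJ)/def2-SVP in the gas phase. The blind forecast of 17.0 kcal/mol for the barrier in electronic energy above the separated molecules at ωB97M-V/def2-TZVP//B3LYP-D3(BJ)/def2-SVP in the gas phase was 5.1 kcal/mol too low. On the product side, the optimised structures yield a reaction energy in electronic energy between the separate, relaxed molecules of the two sides at ωB97M-V/def2-TZVP//B3LYP-D3(BJ)/def2-SVP in the gas phase that comes to -30.4 kcal/mol. As for that number, the blind forecast of -33.0 kcal/mol for the reaction energy in electronic energy between the separate, relaxed molecules of the two sides at ωB97M-V/def2-TZVP//B3LYP-D3(BJ)/def2-SVP in the gas phase was 2.6 kcal/mol too low.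

The same saddle point carries other numbers when the method is changed: on the geometries optimised at B3LYP-D3(BJ)/def2-SVP, the saddle point's and those of the minima on both sides, the barrier in electronic energy above the separated molecules in the gas phase comes to 17.1 kcal/mol at B3LYP-D3(BJ)/def2-SVP, 20.9 kcal/mol at B3LYP-D3(BJ)/def2-TZVP, 16.7 kcal/mol at PBE0-D3(BJ)/def2-SVP and 22.1 kcal/mol at ωB97M-V/def2-TZVP. Keeping the functional and changing the basis set, going from B3LYP-D3(BJ)/def2-SVP to B3LYP-D3(BJ)/def2-TZVP//B3LYP-D3(BJ)/def2-SVP, in electronic energy in the gas phase, raises the barrier, counted from the separated molecules, by 3.8 kcal/mol. Swapping the functional, going from B3LYP-D3(BJ)/def2-SVP to PBE0-D3(BJ)/def2-SVP//B3LYP-D3(BJ)/def2-SVP, in electronic energy in the gas phase, moves the barrier, counted from the separated molecules, by 0.4 kcal/mol, which counts as about the same.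

The surrounding medium comes next. For acetonitrile, going from the gas phase to a conductor-like polarizable continuum model of acetonitrile at B3LYP-D3(BJ)/def2-SVP, in electronic energy, raises the barrier, counted from the separated molecules, by 1.1 kcal/mol. With the other acetonitrile model, going from the gas phase to the SMD (solvation model based on density) continuum model of acetonitrile at B3LYP-D3(BJ)/def2-SVP, in electronic energy, moves the barrier, counted from the separated molecules, by 0.3 kcal/mol, which counts as about the same. For toluene, going from the gas phase to a conductor-like polarizable continuum model of toluene at B3LYP-D3(BJ)/def2-SVP, in electronic energy, moves the barrier, counted from the separated molecules, by 0.6 kcal/mol, which counts as about the same, and going from the gas phase to the SMD (solvation model based on density) continuum model of toluene at B3LYP-D3(BJ)/def2-SVP, in electronic energy, moves the barrier, counted from the separated molecules, by 0.4 kcal/mol, which counts as about the same.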